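The lactone `O=[C:3]1[CH2:7]/[C:8](=C/c2ccncc2)[O:6]1` has a four-membered ring. Its carbonyl carbon C3 carries the ring oxygen O6 on one side and the methylene carbon C7 on the other. C8 sits between C7 and O6, and its exocyclic double bond runs to a carbon bearing a pyridine ring. The whole change reads `O=[C:3]1[CH2:7]/[C:8](=C/c2ccncc2)[O:6]1>>O=[C:3]=[CH2:7].C(c1ccncc1)=[C:8]=[O:6]`. The bonds C7-C8 and C3-O6 break, while C7-C3 and O6-C8 each rise to a double bond.

As drawn, from left to right, this step is a [2+2] cycloreversion of a 4-alkylidene beta-lactone to two ketenes.

The forecaster reasoned that the weaker acyl bond C3-O6 would stretch first and leave charge separated across the ring. It expected the double bond on C8 to prepare the new ketene in part, and it thought the pyridine ring could carry charge once C7-C8 stretched. The forecaster judged that opening the small ring would help, but it argued that breaking two single bonds in one step should offset that help. The forecaster reasoned that the ketene double bonds would be weak, and it mistook the lactone carbonyl, which in fact survives as a ketene carbonyl, for a strong bond to give up. It expected opening the ring to repay only part of that, and it concluded that the two ketenes should lie above the lactone.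

Now for the figures: what follows is electronic energy at ωB97M-V/def2-TZVP on geometries from B3LYP-D3(BJ)/def2-SVP in the gas phase wherever nothing else is named, with each barrier counted from the reactant at its lowest located minimum. The calculation arrives at a barrier in electronic energy above the reactant at its lowest located minimum at ωB97M-V/def2-TZVP//B3LYP-D3(BJ)/def2-SVP in the gas phase that comes to 44.9 kcal/mol. The blind forecast of 36.0 kcal/mol for the barrier in electronic energy above the reactant at its lowest located minimum at ωB97M-V/def2-TZVP//B3LYP-D3(BJ)/def2-SVP in the gas phase was 8.9 kcal/mol too low.

That same saddle point can be quoted in other kinds of energy. Zero-point energy is the vibrational energy a molecule keeps even at absolute zero. Counting it leaves a barrier in electronic energy with zero-point energy above the reactant at its lowest located minimum at ωB97M-V/def2-TZVP//B3LYP-D3(BJ)/def2-SVP in the gas phase that comes to 42.3 kcal/mol. Enthalpy brings a barrier in enthalpy above the reactant at its lowest located minimum at ωB97M-V/def2-TZVP//B3LYP-D3(BJ)/def2-SVP in the gas phase that comes to 42.6 kcal/mol. Free energy comes next, with a barrier in free energy (harmonic, 1 atm) above the reactant at its lowest located minimum at ωB97M-V/def2-TZVP//B3LYP-D3(BJ)/def2-SVP in the gas phase that comes to 42.0 kcal/mol. The other standard state yields a barrier in free energy (harmonic, 1 M) above the reactant at its lowest located minimum at ωB97M-V/def2-TZVP//B3LYP-D3(BJ)/def2-SVP in the gas phase that comes to 42.0 kcal/mol. A separate treatment of the low modes yields a barrier in free energy (low modes after Grimme, 1 atm) above the reactant at its lowest located minimum at ωB97M-V/def2-TZVP//B3LYP-D3(BJ)/def2-SVP in the gas phase that comes to 42.1 kcal/mol.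

Now keep the geometries and change the method. The barrier in electronic energy above the reactant at its lowest located minimum in the gas phase, always with the saddle point and the minima on both sides as optimised at B3LYP-D3(BJ)/def2-SVP, comes to 43.5 kcal/mol at B3LYP-D3(BJ)/def2-SVP, 44.8 kcal/mol at B3LYP/6-31G(d), 44.4 kcal/mol at ωB97X-D/6-311+G(d,p), 49.6 kcal/mol at ωB97X-D/def2-SVP and 44.9 kcal/mol at ωB97M-V/def2-TZVP. One method stands apart: in electronic energy in the gas phase, the change from B3LYP-D3(BJ)/def2-SVP to ωB97X-D/def2-SVP//B3LYP-D3(BJ)/def2-SVP raises the barrier, counted from the reactant at its lowest located minimum, by 6.1 kcal/mol.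

Solvent comes last, with two media. For the first, going from the gas phase to the SMD (solvation model based on density) continuum model of toluene at B3LYP-D3(BJ)/def2-SVP, in electronic energy, lowers the barrier, counted from the reactant at its lowest located minimum, by 3.0 kcal/mol. For the second, going from the gas phase to the SMD (solvation model based on density) continuum model of acetonitrile at B3LYP-D3(BJ)/def2-SVP, in electronic energy, lowers the barrier, counted from the reactant at its lowest located minimum, by 7.5 kcal/mol.

That leaves where the step leads, the two ketenes. The path ends with a reaction energy of 25.2 kcal/mol in electronic energy between the minima at the two ends of the path at ωB97M-V/def2-TZVP//B3LYP-D3(BJ)/def2-SVP in the gas phase. The blind forecast of 20.0 kcal/mol for the reaction energy in electronic energy between the separate, relaxed molecules of the two sides at ωB97M-V/def2-TZVP//B3LYP-D3(BJ)/def2-SVP in the gas phase was 7.3 kcal/mol too low.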